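`Clc1ccc([C:7]#[N+:3][S-:9])cc1.C[C:5]#[CH:1]>>C[c:5]1[s:9][n:3][c:7](-c2ccc(Cl)cc2)[cH:1]1`

`Clc1ccc([C:7]#[N+:3][S-:9])cc1.OC[C:5]#[CH:1]>>OC[c:5]1[s:9][n:3][c:7](-c2ccc(Cl)cc2)[cH:1]1`

One class holds both reactions shown: taken from left to right as drawn, either one is a 1,3-dipolar cycloaddition of a nitrile sulfide to an alkyne.

Both reactions start from the same nitrile sulfide, `Clc1ccc([C:7]#[N+:3][S-:9])cc1`, a chain of the three atoms C7, N3 and S9 with the chlorophenyl group on C7 and formal charges on N3 and S9. On the left-hand side of the methyl member it stands beside the alkyne `C[C:5]#[CH:1]`, and on the left-hand side of the hydroxymethyl member beside the alkyne `OC[C:5]#[CH:1]`; in each alkyne, C1 bears a hydrogen. The right-hand side of each member is a single uncharged molecule: `C[c:5]1[s:9][n:3][c:7](-c2ccc(Cl)cc2)[cH:1]1` for the methyl member and `OC[c:5]1[s:9][n:3][c:7](-c2ccc(Cl)cc2)[cH:1]1` for the hydroxymethyl member, each with a five-membered ring of S9, N3, C7, C1 and C5. The right-hand side has two bonds that the left-hand side lacks: C7-C1 and S9-C5. On the left-hand side C7 and N3 share a triple bond, as do C1 and C5; on the right-hand side neither triple bond remains, and both pairs stay joined as ring bonds.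

The one group changed is the substituent on C5: a methyl group in the methyl member, a hydroxymethyl group in the hydroxymethyl member. On each side it sits directly on an atom whose bonds change: on the alkyne carbon C5 on the left-hand side, and on the ring carbon C5, bonded to S9 and C1, on the right-hand side. The oxygen of the hydroxymethyl group is bonded to the carbon attached to C5, not to C5 itself.

A reaction energy is, for both members, the difference between the separate, relaxed molecules of the two sides, left-hand side subtracted from right-hand side; reaction energies are ranked with their signs, the more negative being the lower, and not ranked at 1.0 kcal/mol or less apart; the reaction energies compared are electronic ones, for the gas phase; the structures of reactants and products were optimised once, at B3LYP-D3(BJ)/def2-SVP, and both levels use them.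

The methyl member has a reaction energy of -79.8 kcal/mol at B3LYP-D3(BJ)/def2-SVP, the hydroxymethyl member one of -82.4 kcal/mol, so that the hydroxymethyl member lies 2.6 kcal/mol lower.

At B3LYP-D3(BJ)/def2-TZVP the methyl member shows a reaction energy of -77.0 kcal/mol, the hydroxymethyl member one of -78.6 kcal/mol: the hydroxymethyl member is lower in reaction energy by 1.6 kcal/mol.

The difference, the hydroxymethyl member's reaction energy less the methyl member's, is itself a reaction energy: that of a formal exchange, the hydroxymethyl member's reaction run forwards and the methyl member's run backwards.

Putting B3LYP-D3(BJ)/def2-TZVP in place of B3LYP-D3(BJ)/def2-SVP shifts the methyl member's reaction energy by +2.8 kcal/mol and the hydroxymethyl member's by +3.8 kcal/mol; with its sign, the difference is -2.6 kcal/mol before and -1.6 kcal/mol after the change, 1.0 kcal/mol apart.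

The count for this class covers 363 pairs built from 281 reactions: one reaction energy shifts by 2.7 kcal/mol and a pair's difference by 0.3 kcal/mol (median sizes); in eight pairs out of ten the difference changes by 0.7 kcal/mol at most; for the 186 pairs that can be ranked at B3LYP-D3(BJ)/def2-SVP, the ranking at B3LYP-D3(BJ)/def2-TZVP is the same in 179, reversed in none and too close to call in 7; this pair was itself counted.

If a further pair from the class is to be judged, the difference at B3LYP-D3(BJ)/def2-TZVP can be put equal to the one at B3LYP-D3(BJ)/def2-SVP, a rule that is off by 0.7 kcal/mol or less eight times out of ten; the ranking is kept in 179 of 186 ranked pairs; the 0.3 kcal/mol of a difference compares with 2.7 kcal/mol for a reaction energy on its own: at least double; the 0.7 kcal/mol reflects how the differences scatter, not how accurate either level is.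

For this pair the rule is off by 1.0 kcal/mol, a miss outside the 0.7 kcal/mol that covers eight pairs in ten; the ranking is the same both times: the hydroxymethyl member lies lower at B3LYP-D3(BJ)/def2-SVP and at B3LYP-D3(BJ)/def2-TZVP.

How often such an estimate holds was counted on some computed cases of the class; for further cases it may hold less often.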